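What sits on the reacting atoms? In `[CH2:3]=[CH:7][C:8](=[CH2:5])C=O` a formyl group hangs on C8, which joins C5 and C7, while C3 and C5 are methylene ends. In `COC(=O)C[CH:2]=[O:9]` the aldehyde carbon C2 carries a chain that ends in the ester group, and O9 is its carbonyl oxygen. The reaction as drawn is `O=C[C:8]([CH:7]=[CH2:3])=[CH2:5].COC(=O)C[CH:2]=[O:9]>>COC(=O)C[C@@H:2]1[CH2:5][C:8](C=O)=[CH:7][CH2:3][O:9]1`. Two bonds form, C5-C2 and C3-O9, and the product holds a ring of six atoms with one oxygen. C8-C7 rises to a double bond. C5-C8, C7-C3 and C2-O9 each drop to a single bond. The step drawn here, read from left to right, is a hetero-Diels-Alder reaction of a diene with a heterodienophile.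

What could be said before any calculation? The forecaster reasoned that the formyl group would make the chain electron poor. The aldehyde oxygen would act as the donor end. The forecaster judged this pairing to be poorly activated without a Lewis acid. The barrier should stand above that of an all-carbon cycloaddition between good partners. The forecaster reasoned that the step would trade two pi bonds for two sigma bonds. The remaining double bond would stay conjugated with the formyl group. A cycloaddition with a carbonyl partner should run clearly downhill. It should release less than an all-carbon one.

How high is the barrier, and by which measure? To fix the terms, what follows is electronic energy at ωB97M-V/def2-TZVP on geometries from B3LYP-D3(BJ)/def2-SVP in the gas phase, with each barrier counted from the separated molecules, wherever nothing else is named. The transition state is endo, with a ring of six reacting atoms. The calculation finds a barrier that comes to 21.3 kcal/mol above the separated molecules, in electronic energy at ωB97M-V/def2-TZVP//B3LYP-D3(BJ)/def2-SVP in the gas phase. The blind forecast of 23.0 kcal/mol for the barrier in electronic energy above the separated molecules at ωB97M-V/def2-TZVP//B3LYP-D3(BJ)/def2-SVP in the gas phase was 1.7 kcal/mol too high, which counts as a hit.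

But what do the vibrations do to that number? First comes a barrier that comes to 23.5 kcal/mol above the separated molecules, in electronic energy with zero-point energy at ωB97M-V/def2-TZVP//B3LYP-D3(BJ)/def2-SVP in the gas phase. Next stands a barrier that comes to 22.4 kcal/mol above the separated molecules, in enthalpy at ωB97M-V/def2-TZVP//B3LYP-D3(BJ)/def2-SVP in the gas phase. And once temperature is given its full due? The answer is a barrier that comes to 37.8 kcal/mol above the separated molecules, in free energy (harmonic, 1 atm) at ωB97M-V/def2-TZVP//B3LYP-D3(BJ)/def2-SVP in the gas phase.

Can soft vibrations be trusted to a harmonic treatment? Grimme's treatment of low modes gives each vibration an entropy between that of a harmonic oscillator and that of a free rotor, closer to the rotor the softer the vibration, while zero-point energy and enthalpy stay harmonic. That treatment yields a barrier that comes to 38.1 kcal/mol above the separated molecules, in free energy (low modes after Grimme, 1 atm) at ωB97M-V/def2-TZVP//B3LYP-D3(BJ)/def2-SVP in the gas phase.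

What of the standard state? A change of it leads to a barrier that comes to 35.9 kcal/mol above the separated molecules, in free energy (harmonic, 1 M) at ωB97M-V/def2-TZVP//B3LYP-D3(BJ)/def2-SVP in the gas phase. The same change under Grimme's treatment leads to a barrier that comes to 36.2 kcal/mol above the separated molecules, in free energy (low modes after Grimme, 1 M) at ωB97M-V/def2-TZVP//B3LYP-D3(BJ)/def2-SVP in the gas phase.

From where is the climb counted? So far the zero has been the separated molecules, and a second zero is available. The calculation also has a barrier that comes to 25.9 kcal/mol above the complex of the two partners, in electronic energy at ωB97M-V/def2-TZVP//B3LYP-D3(BJ)/def2-SVP in the gas phase. From that second zero one also reads a barrier that comes to 30.7 kcal/mol above the complex of the two partners, in free energy (harmonic, 1 M) at ωB97M-V/def2-TZVP//B3LYP-D3(BJ)/def2-SVP in the gas phase.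

Where does the step lead? The step has a reaction energy of -34.1 kcal/mol between the separate, relaxed molecules of the two sides, in electronic energy at ωB97M-V/def2-TZVP//B3LYP-D3(BJ)/def2-SVP in the gas phase. As to that end point, the blind forecast of -18.0 kcal/mol for the reaction energy in electronic energy between the separate, relaxed molecules of the two sides at ωB97M-V/def2-TZVP//B3LYP-D3(BJ)/def2-SVP in the gas phase was 16.1 kcal/mol too high. The path has a reaction energy of -26.6 kcal/mol between the minima at the two ends of the path, in electronic energy at ωB97M-V/def2-TZVP//B3LYP-D3(BJ)/def2-SVP in the gas phase. The path also has a reaction energy of -24.4 kcal/mol between the minima at the two ends of the path, in electronic energy at B3LYP-D3(BJ)/def2-SVP in the gas phase.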